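`NC(=O)[CH:5]=[CH2:9].O=[N+]([O-])c1cccc([C:6](=[O:1])[O:3][OH:4])c1>>NC(=O)[C@H:5]1[CH2:9][O:4]1.O=[N+]([O-])c1cccc([C:6]([OH:1])=[O:3])c1`

`C[CH:5]=[CH2:9].O=[N+]([O-])c1cccc([C:6](=[O:1])[O:3][OH:4])c1>>C[C@H:5]1[CH2:9][O:4]1.O=[N+]([O-])c1cccc([C:6]([OH:1])=[O:3])c1`

Each of the two reactions drawn here, read from left to right, is an epoxidation of an alkene by a peracid (the Prilezhaev reaction).

The two structures differ at one position: C5 bears a carbamoyl group in the carbamoyl member and a methyl group in the methyl member. The alkene of the carbamoyl member is acrylamide and that of the methyl member is propene; in each, C5 is doubly bonded to C9, a methylene carbon. The oxidant in both reactions is one peracid: a benzene ring carries a nitro group meta to the peroxy acid group, in which C6 is double-bonded to O1 and single-bonded to O3, and the chain continues through O3 and O4 to H4. In both reactions C9-O4, C5-O4 and H4-O1 form, while O4-H4 and O4-O3 break. C9-C5 drops to a single bond, O3-C6 rises to a double bond, and C6-O1 drops to a single bond. The varied group stands directly on C5, an atom that gains a bond to O4. In the epoxide product, O4 bridges C5 and C9 in a three-membered ring, with the carbamoyl or methyl group on C5. The second product, identical in both reactions, is the nitro-substituted benzoic acid: the former H4 is bonded to O1, and O3 is the carbonyl oxygen on C6.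

Either member's barrier starts from the separated molecules; gaps of 1.0 kcal/mol or less are left uncalled; all barriers here are electronic energies from one level, B3LYP-D3(BJ)/def2-SVP; one set of geometries, from the gas phase, serves both media.

In the gas phase the barrier is 11.9 kcal/mol for the carbamoyl member and 10.6 kcal/mol for the methyl member: the methyl member has the lower barrier, by 1.3 kcal/mol.

The carbamoyl member's barrier stands at 13.6 kcal/mol and the methyl member's at 8.6 kcal/mol in a conductor-like polarizable continuum model of acetonitrile: the methyl member has the lower barrier, by 5.0 kcal/mol.

Set against the gas phase, the conductor-like model of acetonitrile moves the carbamoyl member's barrier by +1.7 kcal/mol and the methyl member's by -2.0 kcal/mol: the gap (the methyl member's barrier less the carbamoyl member's) goes from -1.3 kcal/mol to -5.0 kcal/mol and so moves by 3.7 kcal/mol.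

Across 539 counted pairs of 397 reactions in this class, a single barrier moves by a median of 1.7 kcal/mol, the gap of a pair by a median of 0.5 kcal/mol, signs left aside; eight of ten gaps stay within 1.3 kcal/mol; the order that is called in the gas phase, in 380 pairs, stands in the conductor-like model of acetonitrile in 320, is turned round in 3 and is too close to call in 57; this pair is one of those counted.

Where a further pair of the class comes in, the gap in the conductor-like model of acetonitrile is usually found within 1.3 kcal/mol of the gap in the gas phase; a single barrier is another matter: its median move, 1.7 kcal/mol, is at least twice the gap's, 0.5 kcal/mol; the 1.3 kcal/mol comes from the spread of the gaps' moves and says nothing of the error of the continuum model.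

The gap of this pair moves by 3.7 kcal/mol, which lies beyond the 1.3 kcal/mol that covers eight cases of ten; the pair's order holds: the methyl member has the lower barrier in the gas phase and in the conductor-like model of acetonitrile.

How often such an estimate holds was counted on some computed cases of the class; for further cases it may hold less often.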